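`C=C[C:6]#[N+:4][O-:2].C[CH:8]=[S:5]`

What does one methyl group on C8 do to this ring closure? Start with the drawing of the methyl member: `C=C[C:6]#[N+:4][O-:2].C[CH:8]=[S:5]>>C=C[C:6]1=[N:4][O:2][C@@H:8](C)[S:5]1`. One partner is `C=C[C:6]#[N+:4][O-:2]`, a chain of C6, N4 and O2, with a vinyl group on C6. The other is `C[CH:8]=[S:5]`, with S5 double-bonded to C8. In the hydrogen member that second partner is `[CH2:8]=[S:5]`, and everything else stays as drawn. C8 carries a hydrogen and the methyl group in one member, two hydrogens in the other.

Now read the bonds. C6-S5 forms and O2-C8 forms, S5-C8 drops to a single bond, C6-N4 drops from a triple to a double bond, and the product holds a five-membered ring. The change therefore sits directly on a reacting atom: C8 gains a bond to O2, and the methyl group is attached to that very carbon.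

That leaves three things to check. How high is the barrier in each member? Does the bond forming at C8 look any different at the transition state, and does the change reach C6-S5, one atom further off? And where does each reaction end?

Energies come first. The level is ωB97M-V/def2-TZVP//B3LYP-D3(BJ)/def2-SVP in the gas phase and the energies are given in electronic energy, unless something else is named; a barrier is counted from the separated molecules. With that settled, from the hydrogen member to the methyl member the barrier in electronic energy above the separated molecules at ωB97M-V/def2-TZVP//B3LYP-D3(BJ)/def2-SVP in the gas phase goes up by 1.5 kcal/mol, from 1.0 kcal/mol to 2.5 kcal/mol.

Next come the transition states, and for these one definition is needed. Bond orders are Wiberg bond orders in the IAO basis, at B3LYP-D3(BJ)/def2-SVP.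

The bond to look at now is O2-C8, where the methyl group sits. The optimised structures have O2-C8 measuring 2.27 Å at the transition state of the hydrogen member, against O2-C8 measuring 2.30 Å at the transition state of the methyl member.

The other new bond is C6-S5, and S5 is the neighbour of C8. Set side by side, the two members are about the same in the C6-S5 distance, the share of its change in bond order that C6-S5 has made and the share of its change in bond order that O2-C8 has made, all at the transition state.

Within the hydrogen member, the two new bonds can be compared directly. C6-S5 and O2-C8 are about equally far along at the transition state of the hydrogen member.

Then comes the position of the saddle point on the path. In the calculation, the transition state is early in both members.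

Where does each reaction end? The reaction energy in electronic energy between the separate, relaxed molecules of the two sides at ωB97M-V/def2-TZVP//B3LYP-D3(BJ)/def2-SVP in the gas phase for the hydrogen member, -51.1 kcal/mol, is lower than that for the methyl member, -49.8 kcal/mol.

The barrier also has a second reading: the barrier in electronic energy above the separated molecules at B3LYP-D3(BJ)/def2-SVP in the gas phase for the methyl member, -1.2 kcal/mol, is higher than that for the hydrogen member, -2.3 kcal/mol.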